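How do I read the step `[CH2:9]=[CH2:7].NO[CH2:1][NH2:4]>>[CH3:9][CH3:7].[H]/[N:4]=[CH:1]/ON`, in which C7-H1 and C9-H4 have to be made while H1-C1 and H4-N4 have to be broken, and how high is its barrier?

Two carbon-hydrogen bonds form, a carbon-hydrogen bond breaks, a hydrogen-nitrogen bond breaks, a carbon-nitrogen single bond becomes a double bond and a carbon-carbon double bond becomes a single bond: this step and the other members of its class, steps that start from two molecules, taken from a public data set and computed anew, share this pattern of bonds. Of a structure only the changing bonds, and which of them have an atom in common, decide on membership; 10 non-hydrogen atoms is the largest member's size.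

Take the two molecules in turn. One is ethene, `[CH2:9]=[CH2:7]`: C7 and C9 are joined by a double bond, and each of these carbons bears two hydrogens. Ethene carries no group beyond its four hydrogens. The other molecule, `NO[CH2:1][NH2:4]`, is an open chain of four non-hydrogen atoms. Its C1 bears H1, one further hydrogen, the oxygen of an aminooxy group and the nitrogen N4. N4 bears H4 and one further hydrogen. The two hydrogens that react stand on neighbouring atoms, joined by the single bond C1-N4. C7 receives H1 and C9 receives H4, each from this second molecule. C7-C9 drops to a single bond, and C1-N4 rises to a double bond. At the saddle point the six atoms C7, H1, C1, N4, H4 and C9 form a ring. The products are ethane, `[CH3:9][CH3:7]`, in which C7 now bears the former H1 and C9 now bears the former H4, and the imine `[H]/[N:4]=[CH:1]/ON`, with its new double bond between C1 and N4; C1 now bears one hydrogen and the aminooxy group, and N4 bears one hydrogen.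

Measured from the separated molecules, the two barriers share one level, B3LYP-D3(BJ)/def2-SVP, which also gave geometries and harmonic frequencies; each gas counts as ideal, 1 atm, 298.15 K; in this class two molecules meet at the saddle point. A Gibbs free energy of activation adds to the electronic barrier the changes in zero-point energy, thermal enthalpy and, times minus the temperature, entropy. This step's barrier goes from 38.1 kcal/mol in electronic energy to 45.6 kcal/mol in free energy: by +7.5 kcal/mol. Taken alone the entropy term amounts to +11.8 kcal/mol; joining two freely moving molecules into one unit at the saddle point trades translation and rotation for vibration. +8.4 kcal/mol is the median correction over 51 of the class's steps, and +7.5 kcal/mol to +9.2 kcal/mol holds four in five of them; the step told here lies at the lower end of that range. The rule to carry over: electronic barrier plus 8.4 kcal/mol gives the barrier in free energy, within 0.9 kcal/mol for at least four in five counted steps. Checked on this step itself: 46.5 kcal/mol from the rule, 45.6 kcal/mol from the calculation, a distance of 0.9 kcal/mol, inside the margin. This step's electronic barrier is better taken from ωB97M-V/def2-TZVP, which on the same geometries gives 48.0 kcal/mol.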